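`CC[C:5]#[N+:6][CH2-:1].COC[C:9]#[N:3]`

What changes when the group on C5 is swapped, and does anything else change along with the barrier?

Start with that one position. The group on C5 is what varies, and five are tried there: ethyl, phenyl, methyl, hydrogen and 4-fluorophenyl. Everything else in the reaction stays put. One member drawn out in full can therefore introduce all of them, and here is the ethyl member: `CC[C:5]#[N+:6][CH2-:1].COC[C:9]#[N:3]>>CC[C:5]1=[N:6][CH2:1][N:3]=[C:9]1COC`.

Look at the left side of the arrow. The first molecule, `[CH2-:1][N+:6]#[C:5]CC`, holds a chain of three atoms that matter: C5, N6 and C1. C5 is tied to N6 by a triple bond and carries the ethyl group. N6 wears the plus sign. C1 is a methylene end with the minus sign, joined to N6 by a single bond. The second molecule, `COC[C:9]#[N:3]`, has a triple bond between C9 and N3, and C9 carries a methoxymethyl group. That second molecule is the partner in all five members.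

What has to happen? The two ends of the chain must reach the two ends of the partner's triple bond. C5 meets C9, and C1 meets N3. C5-C9 forms and C1-N3 forms in the same step. C9-N3 drops to a double bond, and so does C5-N6. No bond breaks as drawn. The product, `CC[C:5]1=[N:6][CH2:1][N:3]=[C:9]1COC`, holds a ring of five atoms. Walk round it and you pass C5, N6, C1, N3 and C9, then return to C5. C1 now stands between two nitrogens.

Now the other four reactants: `[CH2-:1][N+:6]#[C:5]C` for methyl, `[CH:5]#[N+:6][CH2-:1]` for hydrogen, `[CH2-:1][N+:6]#[C:5]c1ccccc1` for phenyl and `[CH2-:1][N+:6]#[C:5]c1ccc(F)cc1` for 4-fluorophenyl. The change sits directly on C5, an atom that takes up one of the new bonds. As drawn, the members fall into three groups. In the hydrogen member, C5 bears a hydrogen atom. In the methyl and ethyl members, C5 bears a saturated carbon chain. In the phenyl and 4-fluorophenyl members, C5 bears a carbon of a benzene ring, and in the 4-fluorophenyl member the fluorine stands on the ring carbon opposite that attachment.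

So two things are open. How high is the barrier in each member, and which other quantity changes from member to member along with it?

Energies need a convention: energies are given in electronic energy at ωB97M-V/def2-TZVP//B3LYP-D3(BJ)/def2-SVP in the gas phase, unless something else is named, and a barrier is counted from the separated molecules. With that in place, here is the climb for each group on C5: in rising order of the barrier in electronic energy above the separated molecules at ωB97M-V/def2-TZVP//B3LYP-D3(BJ)/def2-SVP in the gas phase: the ethyl member, 4.8 kcal/mol, and the phenyl member, 5.0 kcal/mol, and the methyl member, 5.1 kcal/mol, and the 4-fluorophenyl member, 5.3 kcal/mol, and the hydrogen member, 5.8 kcal/mol, about the same. Across the five members the calculation spans a range of 1.1 kcal/mol between the lowest and the highest value of the barrier in electronic energy above the separated molecules at ωB97M-V/def2-TZVP//B3LYP-D3(BJ)/def2-SVP in the gas phase in the series.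

Take one quantity at a time, beginning with the energy of the whole reaction. What does closing the ring release in each member? In rising order of the reaction energy in electronic energy between the separate, relaxed molecules of the two sides at ωB97M-V/def2-TZVP//B3LYP-D3(BJ)/def2-SVP in the gas phase: the methyl member, -67.7 kcal/mol, and the ethyl member, -67.3 kcal/mol, about the same; the phenyl member, -66.2 kcal/mol, and the 4-fluorophenyl member, -66.0 kcal/mol, and the hydrogen member, -65.3 kcal/mol, about the same.

Next we look inside the saddle point, and for that the charges are IAO charges and the bond orders are of Wiberg's kind, in the IAO basis, at B3LYP-D3(BJ)/def2-SVP. Where on the path does it stand? The transition state is early in all five members.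

How far have the two new bonds come? On average the two forming bonds stand at 24% of their change in bond order at the transition state of the ethyl member, and on average the two forming bonds stand at 25% of their change in bond order at the transition state of the 4-fluorophenyl member.

How evenly do the two bonds change? For the two saturated chains the calculation has a synchronicity of 0.86 at the transition state of the ethyl member and a synchronicity of 0.87 at the transition state of the methyl member. The remaining three members show a synchronicity of 0.90 at the transition state of the phenyl member, a synchronicity of 0.90 at the transition state of the hydrogen member and a synchronicity of 0.90 at the transition state of the 4-fluorophenyl member. Two members can be stated bond by bond: C5-C9 and C1-N3 are about equally far along at the transition state of the hydrogen member, and C5-C9 and C1-N3 are about equally far along at the transition state of the 4-fluorophenyl member.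

What about the distance that the forming ring still has to close between C1 and N3? In rising order of the length of C1-N3 at the transition state: the 4-fluorophenyl member, 2.32 Å, and the hydrogen member, 2.33 Å, and the phenyl member, 2.33 Å, about the same; the ethyl member, 2.41 Å, and the methyl member, 2.41 Å, about the same.

Last, go back to the atom that carries the varied group. What charge does C5 hold at the saddle point in each member? In rising order of the charge on C5 at the transition state: the hydrogen member, -0.15 e; the 4-fluorophenyl member, -0.02 e, and the phenyl member, -0.02 e, about the same; the ethyl member, 0.01 e, and the methyl member, 0.02 e, about the same.

And what of N3, across the ring from it on the partner? The two saturated chains have a charge of -0.32 e on N3 at the transition state of the ethyl member and a charge of -0.32 e on N3 at the transition state of the methyl member, and the remaining three have a charge of -0.31 e on N3 at the transition state of the phenyl member, a charge of -0.31 e on N3 at the transition state of the hydrogen member and a charge of -0.31 e on N3 at the transition state of the 4-fluorophenyl member.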